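Question: for the ring closure `C[CH:9]=[O:5].N[N:6]=[O:2]>>C[CH:9]1[O:2][N:6](N)[O:5]1`, what does a reader of the bare structures foresee for the barrier, for the lengths of the two new bonds and for the position of the transition state, and what does the calculation return on each item?

On seeing the structures, the forecaster thought of a closure of two double bonds into a ring of four atoms, and it reasoned that such a closure should be costly when driven by heat alone. The forecaster argued that the amino group on N6 would push electron density through the nitrogen toward O2, so that O2 should be the attacking end of its molecule. The forecaster judged C9 to be the receiving end of the aldehyde, and it expected C9-O2 to be the more developed of the two new contacts. The forecaster pictured O5 as a weak nucleophile facing a nitrogen that the amino group would deactivate, so that O5-N6 should still be long at the saddle point. To the forecaster the loss of two double bonds and the making of a small ring with two weak nitrogen-oxygen single bonds should weigh on the climb. The forecaster concluded that the saddle point would lie in the middle of the path, with one new bond past its midpoint and the other expected to be partly made.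

Now the structures themselves. As drawn, O5-N6 forms and C9-O2 forms, while N6-O2 drops to a single bond and C9-O5 drops to a single bond. The product `C[CH:9]1[O:2][N:6](N)[O:5]1` is a ring of four atoms that carries a methyl group on its carbon and an amino group on its nitrogen. For naming, partner A is `N[N:6]=[O:2]`, which bears O2 and N6, and partner B is `C[CH:9]=[O:5]`, which bears O5 and C9. The reacting atoms form a ring of four atoms at the transition state, and the path has a single stage.

The geometry comes next. The optimised saddle point, marked by a single imaginary frequency of 507i cm-1, has O5-N6 at 2.03 Å at the transition state. For this contact, the forecast of 2.00 Å for O5-N6 is 0.03 Å shorter than the calculated value and counts as a hit. The other new bond appears as C9-O2 at 1.57 Å. The forecast of 1.75 Å for C9-O2 is 0.18 Å longer than the calculated value.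

How far has each bond come? A word on the measure: by bond order is meant the Wiberg bond order in the IAO basis, at B3LYP-D3(BJ)/def2-SVP. In these terms O5-N6 has covered 45% of the way to its product bond order at the transition state, and C9-O2 has covered 74% of the way to its product bond order. The other two bonds of the ring stand as N6-O2 with a bond order of 1.12 and C9-O5 with a bond order of 1.19. For the pair of new bonds, on average the two forming bonds stand at 59% of their change in bond order. As to where the saddle point lies on the path, the blind forecast that the transition state would be central holds: the saddle point is central.

The energies remain, and their convention is stated once: unless something else is named, an energy here is an electronic energy at M06-2X/def2-TZVP on geometries from B3LYP-D3(BJ)/def2-SVP in the gas phase, and a barrier is counted from the complex of the two partners. The product side of the path is described by a reaction energy in electronic energy between the minima at the two ends of the path at M06-2X/def2-TZVP//B3LYP-D3(BJ)/def2-SVP in the gas phase that comes to 42.5 kcal/mol. A second functional returns a barrier of 56.6 kcal/mol in electronic energy above the complex of the two partners at ωB97M-V/def2-TZVP//B3LYP-D3(BJ)/def2-SVP in the gas phase. The climb that the question asks about comes out as a barrier of 57.5 kcal/mol in electronic energy above the complex of the two partners at M06-2X/def2-TZVP//B3LYP-D3(BJ)/def2-SVP in the gas phase. Concerning this height, the blind forecast of 38.0 kcal/mol for the barrier in electronic energy above the complex of the two partners at M06-2X/def2-TZVP//B3LYP-D3(BJ)/def2-SVP in the gas phase lies 19.5 kcal/mol under the calculated value.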